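The structures as drawn, `C[CH:8]=[CH2:4].C[CH2:6][NH:2]N>>C/[CH:6]=[N:2]\N.C[CH2:8][CH3:4]`, place a methyl group on C8 of the alkene, a second methyl group on C6 and an amino group on N2, and C4 is a methylene end. What changes in this step is this: two carbon-hydrogen bonds form, a carbon-hydrogen bond breaks, a hydrogen-nitrogen bond breaks, a carbon-nitrogen single bond becomes a double bond and a carbon-carbon double bond becomes a single bond; the class of this step holds steps that start from two molecules, taken from a public data set and computed anew, that share one pattern of such changes with it. For the class it counts which bonds change and which of them share an atom, nothing else in the molecules; no member has more than 10 non-hydrogen atoms. The alkene is propene, `[CH2:4]=[CH:8]C`, with its double bond between C8 and C4. The other partner is ethylhydrazine, `C[CH2:6][NH:2]N`, in which C6 also carries H6 and one other hydrogen and is bonded to N2, and N2 also carries H2. Two hydrogens pass from ethylhydrazine to propene. H6 passes from C6 to C8: H6-C6 breaks and C8-H6 forms. H2 passes from N2 to C4: H2-N2 breaks and C4-H2 forms. In the same step C6-N2 rises to a double bond and C8-C4 drops to a single bond. At the saddle point the reacting atoms form a ring of six atoms: C8, H6, C6, N2, H2 and C4. New in the products are the carbon-nitrogen double bond of the hydrazone of acetaldehyde, `C/[CH:6]=[N:2]\N`, where C6 bears one hydrogen and N2 none, and the saturated carbons of propane, `C[CH2:8][CH3:4]`, where C8 now bears two hydrogens and C4 three. Counted from the separated molecules: electronic energies, gas phase, geometries from B3LYP-D3(BJ)/def2-SVP throughout. Between B3LYP/def2-SVP and B3LYP-D3(BJ)/def2-SVP this step's barrier moves by -5.5 kcal/mol: from 39.6 kcal/mol to 34.1 kcal/mol. Among the 62 steps of its class computed alike the median move is -5.6 kcal/mol; between -6.9 kcal/mol and -4.6 kcal/mol lie eight of ten: this step lies inside that span. For a next step computed alike expect the barrier at B3LYP-D3(BJ)/def2-SVP within 1.3 kcal/mol of its barrier at B3LYP/def2-SVP plus the class's median: it held in eight of ten or more of these steps. If nothing is added, this step's barrier at B3LYP/def2-SVP is 5.5 kcal/mol off the one at B3LYP-D3(BJ)/def2-SVP; the sum with the median, 34.0 kcal/mol, is 0.1 kcal/mol off, within the allowance. This step is itself among the 62 steps counted.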